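The ring of atoms in which the bonds change has five members, three nitrogens and two carbons, and the labels of the reaction as drawn mark each of them: `C/[N:1]=[N+:6](\C)[N-:7]C(=O)C(F)(F)F.C/[CH:3]=[CH:8]/OC(F)(F)F>>C[N:1]1[N:6](C)[N:7](C(=O)C(F)(F)F)[C@H:8](OC(F)(F)F)[C@H:3]1C`. The step drawn here, read from left to right, is a 1,3-dipolar cycloaddition of an azimine to an alkene. The azimine is `C/[N:1]=[N+:6](\C)[N-:7]C(=O)C(F)(F)F`, an open chain of three nitrogen atoms in the order N1, N6, N7. N1 is a terminal nitrogen; it bears a methyl group and is joined to N6 by a double bond. N6 is the middle atom; it bears the second methyl group and carries a formal positive charge. N7, the other terminal nitrogen, carries a formal negative charge and bears the trifluoroacetyl group through its carbonyl carbon. The alkene is `C/[CH:3]=[CH:8]/OC(F)(F)F`, with its double bond between C3 and C8. C3 bears a methyl group, C8 bears the trifluoromethoxy group through oxygen, and these two substituents are drawn trans across the double bond. The product side holds one molecule, `C[C@@H:3]1[C@@H:8](OC(F)(F)F)[N:7](C(=O)C(F)(F)F)[N:6](C)[N:1]1C`, with a saturated ring. Two bonds form: N1-C3 joins the methyl-bearing nitrogen to the methyl-bearing carbon, and N7-C8 joins the acylated nitrogen to the carbon with the trifluoromethoxy group. N1-N6 drops to a single bond, and C3-C8 drops to a single bond. The formal charges on N6 and N7 are absent from the drawn product. C3 and C8 are stereocentres in that drawing. The class is one in which two molecules become one; both reaction energies are differences between the separate, relaxed molecules of the two sides, product side less reactant side; everything here is at B3LYP-D3(BJ)/def2-SVP in the gas phase, the geometries and harmonic frequencies too. A correction of +4.6 kcal/mol leads from this step's reaction energy of -46.0 kcal/mol in electronic energy to -41.4 kcal/mol with zero-point energy. The correction is a change in zero-point energy, the energy that every vibration keeps even at absolute zero: where two molecules join, part of their translation and rotation turns into new vibrations, which add to the product side's zero-point energy. Class aside, over 22,029 computed steps in which two molecules become one, none larger than 28 non-hydrogen atoms, the corrections have their median at +4.5 kcal/mol; +3.4 kcal/mol to +5.6 kcal/mol holds four in five; a step of an unknown class can go by this: add 4.5 kcal/mol to its electronic reaction energy, give or take 1.1 kcal/mol. That count is mostly of cycloadditions, though, and a whole class of any kind can lie outside its margin. In this one class 232 steps are counted: median correction +4.6 kcal/mol, four fifths of them between +4.2 kcal/mol and +5.1 kcal/mol; the step told here stands inside that range. For a further step of the class: add 4.6 kcal/mol to its electronic reaction energy to obtain the one with zero-point energy; margin 0.5 kcal/mol, that range's farthest reach from its median; neither margin says how accurate a reaction energy is at this level: each measures the spread of the correction. This step by the coarser rule: -41.5 kcal/mol, against -41.4 kcal/mol from the calculation, a gap of 0.1 kcal/mol, inside that rule's margin of 1.1 kcal/mol. With the class's median, -46.0 kcal/mol plus 4.6 kcal/mol, the estimate for this step, -41.4 kcal/mol, meets the computed value to the tenth; of the two the class's rule lands nearer.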